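`N#CC[C:5](CC#N)=[C:2]=O.FC(F)(F)[C:3]#[CH:4]`

In this case the two partners can be read directly from the drawing. In the ketene, C2 is bonded to the oxygen and doubly bonded to C5, and C5 carries two cyanomethyl groups. In the alkyne, C3 carries the trifluoromethyl group, C4 carries the hydrogen, and a triple bond joins C3 to C4. With its reacting atoms labelled, the step is `N#CC[C:5](CC#N)=[C:2]=O.FC(F)(F)[C:3]#[CH:4]>>N#CC[C:5]1(CC#N)[C:2](=O)[CH:4]=[C:3]1C(F)(F)F`.

The step drawn here, read from left to right, is a [2+2] cycloaddition of a ketene with an alkyne to a cyclobutenone.

Two bonds form in this step: C5-C3 and C2-C4. The first links the carbon bearing the two cyanomethyl groups to the carbon bearing the trifluoromethyl group. The second links the carbonyl carbon to the carbon bearing the hydrogen. C5-C2 is drawn double on the left and single on the right, and C4-C3 is drawn triple on the left and double on the right. The cyano groups, the trifluoromethyl group and the carbon-oxygen double bond are drawn alike on both sides. The product, `N#CCC1(CC#N)C(=O)C=C1C(F)(F)F`, holds a four-membered ring. What the drawing leaves open is the course of the step: the height of its barrier, the place of its transition state, and the order in which the new bonds change.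

One convention applies from here on: the setting, unless another is named: electronic energy, B3LYP-D3(BJ)/def2-SVP, the gas phase, with a barrier measured from the complex of the two partners. In the discussion below, the charges are IAO charges and the bond orders are of Wiberg's kind, in the IAO basis.

The two distances to follow are C5-C3 and C2-C4. 2% of the way along the stretch of the path in which the bonds change, the electronic energy at B3LYP-D3(BJ)/def2-SVP in the gas phase lies 21.2 kcal/mol above the complex of the two partners; C5-C3 measures 2.86 Å (bond order 0.01), C2-C4 measures 2.28 Å (0.10).

Where on this stretch does the saddle point stand? The transition state lies at 25% of the stretch of the path in which the bonds change. How high is it? The calculation puts the climb at a barrier of 32.7 kcal/mol at B3LYP-D3(BJ)/def2-SVP in the gas phase, in electronic energy, above the complex of the two partners. A further energy evaluation gives a barrier of 38.1 kcal/mol at ωB97M-V/def2-TZVP//B3LYP-D3(BJ)/def2-SVP in the gas phase, in electronic energy, above the complex of the two partners.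

Do C5-C3 and C2-C4 change together, or one after the other? Along the path C2-C4 changes before C5-C3. The path has a single stage. Where along the stretch does each new bond pass the midpoint of its change? C2-C4 has made half of its change by 23% of the stretch of the path in which the bonds change, and C5-C3 has made half of its change by 53% of that stretch. Which of the two has come further at the saddle point? C2-C4 is further along than C5-C3 at the transition state. How much of the change in bond order has taken place there? The two forming bonds have made 39% of their change in bond order at the transition state, on average: by that measure (under 40% early, over 60% late) it is early; where it lies on the way, in per cent of the stretch, is another measure.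

C5-C3 and C2-C4 are again the bonds to look at. 99% of the way along the stretch of the path in which the bonds change, the electronic energy at B3LYP-D3(BJ)/def2-SVP in the gas phase lies 6.4 kcal/mol below the complex of the two partners; C5-C3 measures 1.71 Å (bond order 0.89), C2-C4 measures 1.49 Å (0.99). At 99% of that stretch the path is not yet at its end: the energy there lies 36.5 kcal/mol above the minimum at the product end of the path. The calculation gives a reaction energy of -42.9 kcal/mol at B3LYP-D3(BJ)/def2-SVP in the gas phase, in electronic energy, between the minima at the two ends of the path.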